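The bonds to be made and broken in this step are named by the atom labels of the reaction as drawn: `N#CC[C:7]1=[C:8](Cl)[CH2:6][N:1]=[N:3][CH2:5]1>>N#CC[C:7]([C:8](Cl)=[CH2:6])=[CH2:5].[N:1]#[N:3]`. The step drawn here, read from left to right, is a retro-Diels-Alder loss of dinitrogen from a 3,6-dihydropyridazine to a diene. The reactant `N#CC[C:7]1=[C:8](Cl)[CH2:6][N:1]=[N:3][CH2:5]1` is a six-membered ring of four carbon atoms and two nitrogen atoms. Going round it from C7, the ring atoms run C8, C6, N1, N3, C5 and back to C7. The ring holds two double bonds as drawn, C8-C7 between carbon atoms and N3-N1 between the nitrogen atoms. Two methylene carbons separate these double bonds: C6 links C8 to N1, and C5 links C7 to N3.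

The two bonds that break are C6-N1 and C5-N3. With both of them gone, the ring is open and the two nitrogen atoms leave as dinitrogen, `[N:1]#[N:3]`. Drawn side by side, reactant and products show no new connection between atoms: every other bond that changes joins atoms already bonded in the ring, and changes in order alone. C6-C8 rises to a double bond. C7-C5 rises to a double bond. C8-C7 drops to a single bond. N3-N1 rises to a triple bond. The four carbon atoms stay connected as the chain C5, C7, C8, C6, so the organic product `[CH2:6]=[C:8](Cl)[C:7](=[CH2:5])CC#N` is a diene with methylene ends at C5 and C6 and a single bond between its two inner carbons.

Now for what the step bears at these atoms. C8 carries a chlorine atom. C7 carries a cyanomethyl group, a methylene carbon with a cyano group on it. Both substituents are bonded to the same atoms in the reactant and in the diene, and their own bonds are absent from the list of changes. C5 and C6 each carry two hydrogen atoms in the reactant and in the diene. N1 and N3 carry no substituent at all. The chlorine atom stands on the neighbour of C6 and the cyanomethyl group on the neighbour of C5, so the two breaking bonds, C6-N1 and C5-N3, are different bonds in this drawn structure.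

Counted from the minimum at the reactant end of the path, the energies are electronic, at B3LYP-D3(BJ)/def2-SVP in the gas phase; how far a bond has come is measured by the share made of its change in Wiberg bond order from end to end of the path. 10.8 kcal/mol up to the saddle point, -31.8 kcal/mol from end to end of the path. The saddle point in numbers: C6-N1 1.85 Å (bond order 0.57) and C5-N3 1.82 Å (bond order 0.59). The 274 steps of its class, computed alike, have a median of 38% for how far the two breaking bonds have come at the saddle point, and eight of ten lie between 35% and 41%; here it is 40% on the mean: this step lies at the upper edge of that span, within a point of its end. Up to a reaction energy of -31.5 kcal/mol, their median, these steps make up the more downhill half, with saddle points at a median of 38%; the other half at 39%: within a point of each other: in this class the two halves do not part; this step is of the more downhill half. Three classes computed alike, in the order of their median reaction energies, each with that median and with the median of how far the bonds have come at its saddle points: this step's own class, 274 steps: -31.5 kcal/mol, 38%; 165 steps of the kind a hetero-Diels-Alder reaction of a heterodiene with an alkene: -29.0 kcal/mol, 35%; 158 steps of the kind a loss of carbon monoxide from a furan-2,3-dione to an alpha-oxoketene: +18.8 kcal/mol, 69%. Within 3 points of the median of this step's class: there lie eight of ten or more of its steps, and so much a next step of the class has to allow for. B3LYP-D3(BJ)/def2-SVP puts this step's reaction energy too high: on the same geometries ωB97M-V/def2-TZVP gives -37.0 kcal/mol. At ωB97M-V/def2-TZVP the median reaction energy for this step's class would be about -36 kcal/mol in place of -31.5 kcal/mol.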